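`C1CC1/[CH:6]=[S+:1]/[O-:4].C[C:9]#[C:2]Br`

Two bonds have to be made: C6-C2 and O4-C9. The drawing marks none as broken. A sceptic starts by reading the drawing, atom by atom, and takes nothing else for granted: `C1CC1/[CH:6]=[S+:1]/[O-:4].C[C:9]#[C:2]Br>>C[C:9]1=[C:2](Br)[C@@H:6](C2CC2)[S:1][O:4]1`. On the left stands the sulfine. C6 carries a hydrogen and a cyclopropyl ring and is double-bonded to S1; S1 bears a formal positive charge, and O4, bonded to S1, bears a formal negative charge. Next to it stands the alkyne, with a methyl group on C9, a bromine on C2, and a triple bond C2-C9. The step drawn here, read from left to right, is a 1,3-dipolar cycloaddition of a sulfine (a thiocarbonyl oxide) to an alkyne.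

On the right, the five atoms C9, C2, C6, S1 and O4 make up one ring. The methyl group is still on C9, the bromine still on C2, and the cyclopropyl ring still on C6, which now also holds C2. C6-S1 drops to a single bond. C2-C9 is drawn as a double bond in the ring, and the formal charges on S1 and O4 are gone. O4-S1 is drawn as a single bond on both sides, and O4 now links S1 to C9.

All of that is drawing; heights and distances have to come from the calculation. To fix the terms, the level is B3LYP-D3(BJ)/def2-SVP in the gas phase and the energies are given in electronic energy, unless something else is named; a barrier is counted from the complex of the two partners. For the bonds, the bond orders are of Wiberg's kind, in the IAO basis. Along the path the bonds change in one stage.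

Where on the path does the transition state lie? The transition state comes at 36% of the stretch of the path in which the bonds change. Judged by how far the bond changes have come, the transition state is early.

How high does it stand, and what does a second level make of that height? In the calculation the climb comes out as a 17.8 kcal/mol barrier in electronic energy above the complex of the two partners at B3LYP-D3(BJ)/def2-SVP in the gas phase, and beside it stands a 24.8 kcal/mol barrier in electronic energy above the complex of the two partners at ωB97M-V/def2-TZVP//B3LYP-D3(BJ)/def2-SVP in the gas phase.

Trust no single point: each has to be read for C6, C2, O4 and C9 at once. What do C6-C2 and O4-C9 look like on the product side of the transition state? At 49% of the stretch of the path in which the bonds change the electronic energy at B3LYP-D3(BJ)/def2-SVP in the gas phase is 15.1 kcal/mol above the complex of the two partners, with C6-C2 at 2.13 Å (bond order 0.49), O4-C9 at 2.05 Å (0.42).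

What remains of the gap between C6 and C2, and between O4 and C9, toward the close of the stretch? At 97% of that stretch the energy is -39.5 kcal/mol, with C6-C2 at 1.61 Å (bond order 0.96), O4-C9 at 1.45 Å (0.98). The point at 97% of that stretch is not the path's end: its energy stands 22.4 kcal/mol above the minimum at the product end of the path. The calculation gives a reaction energy of -61.9 kcal/mol in electronic energy between the minima at the two ends of the path at B3LYP-D3(BJ)/def2-SVP in the gas phase. The def2-SVP basis is too small for the bonds of oxidised sulfur. This step's reaction energy is better taken from ωB97M-V/def2-TZVP, which on the same geometries gives -53.8 kcal/mol.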